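The reactant `[H]/N=[CH:1]/[C:5](N)=[C:6](C)C` is a short conjugated chain. C1 is the imine carbon: it carries the imine nitrogen and the hydrogen H1. Its neighbour C5 bears an amino group. C5 is drawn with a double bond to C6, and C6 holds two methyl groups. The product `C[CH:6](C)[C:5](N)=[C:1]=N` has the former H1 on C6, which is now the middle carbon of an isopropyl group, while C1 stands between two cumulated double bonds.

Which bonds must change? C1-H1 breaks and C6-H1 forms. C5-C6 drops to a single bond and C5-C1 rises to a double bond. The hydrogen travels from one end of the three-carbon unit to the other, so the reacting atoms C1, C5, C6 and H1 close a ring of four atoms at the transition state.

What would one expect from the structures alone? The forecaster reasoned that a hydrogen shift through so small a ring should be among the hard thermal steps, and it expected the orbital phases to be against the passage of the hydrogen. The forecaster thought that the amino group on C5 and the imine nitrogen on C1 could ease the transfer only slightly. It expected reactant and product to be roughly balanced in energy, so the transition state should lie near the middle of the path. The forecaster pictured the departing bond as stretched further from its normal length than the arriving bond from its final one, so the breaking bond should change ahead of the forming one. With one saddle and no intermediate, the path was expected to run without a pause.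

Before any number, the conventions: the level is B3LYP-D3(BJ)/def2-SVP in the gas phase and the energies are given in electronic energy, unless something else is named; a barrier is counted from the minimum at the reactant end of the path. In addition, the bond orders are of Wiberg's kind, in the IAO basis.

Does the hydrogen stop anywhere on the way? On the shape of the path, the blind forecast that the path would run in one stage holds: the path runs in one stage.

Where does the saddle lie? The calculation finds that the transition state comes at 47% of the stretch of the path in which the bonds change. On its position, the blind forecast that the transition state would be central holds: judged by how far the bond changes have come, the transition state is central.

Where does H1 stand just beyond the saddle, between its two carbons? In the calculation, 51% into the stretch of the path in which the bonds change, the electronic energy at B3LYP-D3(BJ)/def2-SVP in the gas phase stands at 71.5 kcal/mol above the minimum at the reactant end of the path; C6-H1 is 1.45 Å long (bond order 0.48), C1-H1 is 1.48 Å long (0.40).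

Do the two bonds to H1 change one by one? The calculation finds that C1-H1 is half changed at 46% of the stretch of the path in which the bonds change, and that C6-H1 is half changed at 50% of that stretch. On the sequence: the blind forecast that C1-H1 would change before C6-H1 along the path does not hold: along the path C1-H1 and C6-H1 change together.

How high is the climb? The calculation gives a barrier of 71.8 kcal/mol in electronic energy above the minimum at the reactant end of the path at B3LYP-D3(BJ)/def2-SVP in the gas phase. On the same geometries it gives a barrier of 74.7 kcal/mol in electronic energy above the minimum at the reactant end of the path at ωB97M-V/def2-TZVP//B3LYP-D3(BJ)/def2-SVP in the gas phase. On the height, the blind forecast of 62.0 kcal/mol for the barrier in electronic energy above the minimum at the reactant end of the path at B3LYP-D3(BJ)/def2-SVP in the gas phase came out 9.8 kcal/mol too low.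

What remains is the product end, where the thing to look at is the distance of H1 from the carbon it has left. There the calculation finds that 99% into the stretch of the path in which the bonds change, the electronic energy at B3LYP-D3(BJ)/def2-SVP in the gas phase stands at 43.4 kcal/mol above the minimum at the reactant end of the path; C6-H1 is 1.12 Å long (bond order 0.88), C1-H1 is 1.98 Å long (0.04). At this level the product end, though not yet the relaxed product, lies higher in energy than the rough balance with the reactant that the forecaster expected.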